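Which bonds change, and between which labelled atoms, in the step `CC(C)(C)O[C:1]1=[C:3](Cl)[C:2](=[O:4])[C:10](=[O:5])[O:6]1>>CC(C)(C)O[C:1]([C:3](Cl)=[C:2]=[O:4])=[O:6].[C-:10]#[O+:5]`?

As drawn, from left to right, this step is a loss of carbon monoxide from a furan-2,3-dione to an alpha-oxoketene.

The reactant has a five-membered ring of O6, C1, C3, C2 and C10. A tert-butoxy group sits on C1 through its oxygen, a chlorine sits on C3, and C1 and C3 share the ring's carbon-carbon double bond. C2 carries the carbonyl oxygen O4. C10, its neighbour in the ring, carries the carbonyl oxygen O5. O6 is the ring atom between C10 and C1. Two bonds break, O6-C10 and C10-C2, and both lie at C10. C10 leaves with O5 as `[C-:10]#[O+:5]`, and C10-O5 rises to a triple bond. The ring opens into the chain of `CC(C)(C)O[C:1](=[O:6])[C:3](Cl)=[C:2]=[O:4]`. O6-C1 rises to a double bond, and the tert-butoxy group and O6 make C1 the carbon of an ester group. C3-C1 drops to a single bond, and C2-C3 rises to a double bond. In the product C2 has two neighbours, C3 and O4, and is joined to each by a double bond.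

Every barrier is taken from the reactant at its lowest located minimum; the barriers told here are electronic energies, all at B3LYP-D3(BJ)/def2-SVP; the geometries are those optimised in the gas phase, and a solvent model enters by single-point energies on them. From the gas phase to a conductor-like polarizable continuum model of acetonitrile this step's barrier goes from 21.5 kcal/mol to 25.8 kcal/mol, a shift of +4.3 kcal/mol with the change of medium. In the class as counted, 368 steps, the same change of medium shifts the barrier by +3.1 kcal/mol in the median, and by +1.8 kcal/mol to +3.7 kcal/mol in eight of ten; this step, itself counted, lies above that span. Turning to a further step of this class, the barrier in the gas phase plus 3.1 kcal/mol serves as the estimate of the one in the conductor-like model of acetonitrile, in most cases within 1.3 kcal/mol, the farthest that the span runs from its median; the margin is on the shift alone, not on how true the continuum model is. For the step at hand, 21.5 kcal/mol plus 3.1 kcal/mol gives 24.6 kcal/mol, while the conductor-like model of acetonitrile gives 25.8 kcal/mol, and that leaves 1.2 kcal/mol, inside the margin; with nothing added the gap would be 4.3 kcal/mol; the margin goes by the span's longer side, so a step past the end that lies nearer the median may still be inside it.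

How often such an estimate holds was counted on some computed cases of the class; for further cases it may hold less often.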